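`C/[N:4]=[N+:2](\C)[N-:3]C(=O)C(F)(F)F.COC[C:7]#[CH:9]>>COC[C:7]1=[CH:9][N:4](C)[N:2](C)[N:3]1C(=O)C(F)(F)F`

`C/[N:4]=[N+:2](\C)[N-:3]C(=O)C(F)(F)F.c1cncc([C:7]#[CH:9])c1>>C[N:4]1[N:2](C)[N:3](C(=O)C(F)(F)F)[C:7](c2cccnc2)=[CH:9]1`

As drawn, from left to right, either reaction is a 1,3-dipolar cycloaddition of an azimine to an alkyne.

The azimine partner is the same in the methoxymethyl member and the 3-pyridyl member: a chain of three nitrogens, N4, N2 and N3. N4 carries a methyl group and is double-bonded to N2. N2 carries the second methyl group and the formal positive charge. N3 carries the formal negative charge and a trifluoroacetyl group, which is a carbonyl with a trifluoromethyl group on it. The other partner in each member is a terminal alkyne, with a hydrogen on C9 and a substituent on C7.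

The bond changes are also shared. Two bonds form, N4-C9 and N3-C7. N4-N2 drops to a single bond, and the C9-C7 triple bond becomes a double bond. As drawn, no bond breaks outright, and the formal charges on N2 and N3 are gone from the product.

The one group that changes is the substituent on C7, and it sits directly on an atom that takes a new bond. In the methoxymethyl member it is a methylene bonded to C7, then an oxygen, then a methyl. In the 3-pyridyl member it is a six-membered ring with one nitrogen, bonded to C7 through a ring carbon with one carbon between it and that nitrogen.

Each product holds a five-membered ring of three nitrogens in a row and two carbons. The methyl groups remain on N4 and N2, the trifluoroacetyl group on N3, the hydrogen on C9 and the varied group on C7.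

The energies in both media rest on the geometries optimised in the gas phase; the two barriers have the same kind of zero: the separated molecules; gaps of 1.0 kcal/mol or less are left uncalled; the barriers are given in electronic energy, all of them at B3LYP-D3(BJ)/def2-SVP.

The barriers in the gas phase are 3.5 kcal/mol for the methoxymethyl member and 4.9 kcal/mol for the 3-pyridyl member; the methoxymethyl member's is the lower by 1.4 kcal/mol.

In a conductor-like polarizable continuum model of toluene one finds a barrier of 6.7 kcal/mol for the methoxymethyl member and of 8.1 kcal/mol for the 3-pyridyl member; between the two lies a gap of 1.4 kcal/mol, the methoxymethyl member being the lower.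

The barriers move by +3.2 kcal/mol for the methoxymethyl member and by +3.2 kcal/mol for the 3-pyridyl member between the gas phase and the conductor-like model of toluene: taken as the 3-pyridyl member's barrier less the methoxymethyl member's, the gap is +1.4 kcal/mol before the change and after, the same to the tenth.

Across 532 counted pairs of 359 reactions in this class, the sizes of the moves have these medians: 2.0 kcal/mol for a barrier, 0.6 kcal/mol for a gap; for eight of ten gaps the move is 1.2 kcal/mol or less; of the 355 pairs whose gap is called in the gas phase, the order in the conductor-like model of toluene is the same in 325, the reverse in 2 and too close to call in 28; this pair is among those counted.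

For a further pair of this class, the gap in the conductor-like model of toluene is usually found within 1.2 kcal/mol of the gap in the gas phase; against a gap's 0.6 kcal/mol, a barrier's own median move is 2.0 kcal/mol: twice as much or more; none of these numbers says how accurate the continuum model is.

With 0.0 kcal/mol, the move of this pair's gap lies within the allowance of 1.2 kcal/mol; the methoxymethyl member has the lower barrier in the gas phase and in the conductor-like model of toluene alike: the order holds.

How often such an estimate holds was counted on some computed cases of the class; for further cases it may hold less often.

With the geometries unchanged, a better level, ωB97M-V/def2-TZVP, gives gas-phase barriers of 10.1 kcal/mol for the methoxymethyl member and 12.8 kcal/mol for the 3-pyridyl member.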